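What happens at the reacting atoms in the step `N(C(CCl)=O)(c1c(C)cccc1C)[C:4](c1ccccc1)=[CH2:6].C[CH:1]C>>c1(cccc(C)c1N(C(CCl)=O)[C:4](c1ccccc1)[CH2:6][CH:1](C)C)C`, and how high is its barrier?

C4 carries a phenyl ring and an amide nitrogen. That nitrogen also bears a chloroacetyl group and an aryl ring whose two methyl groups stand on the ring carbons next to the one bonded to nitrogen. C6 is a methylene carbon, double-bonded to C4 and carrying two hydrogens. C1 is the radical carbon of the isopropyl radical, with two methyl groups and one hydrogen on it.

The change drawn is an addition of a carbon radical at the methylene carbon of a vinyl arene.

One new bond has to form, C6-C1, and no bond breaks as drawn. C6-C4 drops to a single bond, and in the drawn product the radical centre stands on C4, next to the phenyl ring and the nitrogen.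

Two questions about geometry come next. How long is the forming bond at the saddle point, and how far has C6-C4 stretched there? The computed saddle point shows a C6-C1 distance of 2.33 Å at the saddle and C6-C4 measuring 1.35 Å at the saddle point. For comparison, the reactant side has C6-C4 measuring 1.33 Å at the reactant end of the path. The product side shows C6-C4 measuring 1.50 Å at the end of the path and C6-C1 measuring 1.54 Å at the product end.

Now the energies.

The energies and coordinates are those of OrbMol v2 (a neural network potential).

Here, numbers mean gas-phase electronic energy, counted from the complex of both partners.

How high is the climb to the saddle point? The computation finds a barrier of 4.1 kcal/mol. One arrangement and conformer of the partners was followed, and a lower one may exist.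

And what is the energy balance of the whole step? For this addition, the answer is a reaction energy that comes to -34.4 kcal/mol from one end of the path to the other. The potential approximates ωB97M-V/def2-TZVPD.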